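What the forecaster could see: the structures, the bonds that change, the level, the medium and the question asked. What it could not see: any number from the calculation. I'm keeping its reasoning apart from the results so that I can reread the two in order.

The step: `Br/[CH:3]=[CH:4]/[CH:6]=[CH2:8].FC[CH:2]=[O:1]>>FC[C@@H:2]1[C@H:3](Br)[CH:4]=[CH:6][CH2:8][O:1]1`.

The step drawn here, read from left to right, is a hetero-Diels-Alder reaction of a diene with a heterodienophile.

Partner A is `[CH2:8]=[CH:6]/[CH:4]=[CH:3]/Br`, which bears C3, C4, C6 and C8, and partner B is `[O:1]=[CH:2]CF`, which bears O1 and C2.

Reading the drawing, bromine sits on C3 and the chain of partner A runs C3, C4, C6, C8, ending in a methylene group at C8. In partner B, C2 is the carbonyl carbon, O1 is the carbonyl oxygen, and C2 carries the fluoromethyl group. C3-C2 forms and C8-O1 forms, so a ring of six atoms closes: O1, C2, C3, C4, C6 and C8. C4-C6 rises to a double bond. C3-C4 drops to a single bond, C6-C8 drops to a single bond, and C2-O1 drops to a single bond. The bromine and the fluoromethyl group end up on neighbouring ring atoms, C3 and C2. The transition state studied is the endo one.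

Now the forecaster's side. The forecaster reasoned that a carbonyl would be a poor dienophile next to an alkene. It expected the polarized carbon-oxygen double bond to offer a weak oxygen terminus for bond formation. The forecaster thought the fluoromethyl group would pull electron density away from C2 and make it even more eager to accept the diene terminus. From the structures one would then expect C3-C2 to be well advanced at the transition state, and C8-O1 would trail with the oxygen only loosely engaged. The forecaster judged that the bromine on C3 would do little for the nucleophilicity of the diene and would nudge the barrier upward. It reasoned from the electron-poor aldehyde and the slightly deactivated diene to a value for the barrier. The forecaster concluded that one bond far along and the other barely started would leave the transition state central overall.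

Now the calculation, beginning with the geometry. The saddle point has a single imaginary frequency of 550i cm-1. Take the carbon-carbon bond in the making: the optimised structure has a C3-C2 distance of 2.06 Å at the transition state. The forecast of 2.05 Å for C3-C2 came out 0.01 Å too short, which counts as a hit. On the oxygen side of the ring, the same structure has a C8-O1 distance of 1.99 Å. The forecast of 2.45 Å for C8-O1 came out 0.46 Å too long. At the other end of the path, the ring shows a C3-C2 distance of 1.54 Å at the product end of the path and a C8-O1 distance of 1.41 Å. Within the imaginary mode, C3-C2 makes up 56% of the stretching of the two forming bonds in the imaginary mode, and C8-O1 makes up 44% of the stretching of the two forming bonds in the imaginary mode.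

Distances alone leave me wanting a second measure of bonding. Bond orders are Wiberg bond orders in the IAO basis and charges are IAO charges, at B3LYP-D3(BJ)/def2-SVP. The two new bonds show a C3-C2 bond order of 0.45 at the transition state and a C8-O1 bond order of 0.39. Along the chain of partner A there are a C3-C4 bond order of 1.38, a C4-C6 bond order of 1.43 and a C6-C8 bond order of 1.44. The carbonyl shows a C2-O1 bond order of 1.43. In terms of progress, C3-C2 has made 45% of its change in bond order, and C8-O1 has made 40% of its change in bond order. The two forming bonds have made 42% of their change in bond order on average, and the step has a synchronicity of 0.94 at the transition state. The blind forecast that the transition state would be central holds: the transition state is central. Along the path the bonds change in one stage.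

Energies start here. The level is PBE0-D3(BJ)/def2-SVP//B3LYP-D3(BJ)/def2-SVP in the gas phase, the energies are given in electronic energy and a barrier is counted from the separated molecules, unless something else is named.

Which way does charge go? For the orbitals, the calculation has the HOMO of partner A at -6.5 eV at B3LYP-D3(BJ)/def2-SVP and the LUMO of partner A at -1.3 eV at B3LYP-D3(BJ)/def2-SVP. Beside them stand the HOMO of partner B at -7.5 eV at B3LYP-D3(BJ)/def2-SVP and the LUMO of partner B at -1.3 eV at B3LYP-D3(BJ)/def2-SVP. The gap from the HOMO of partner B to the LUMO of partner A at B3LYP-D3(BJ)/def2-SVP, 6.2 eV, is larger than the gap from the HOMO of partner A to the LUMO of partner B at B3LYP-D3(BJ)/def2-SVP, 5.1 eV. At the saddle point, partner A has given up 0.17 e of charge at the transition state, and partner B has taken up 0.17 e of charge at the transition state.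

What does it cost to bend each partner into its shape at the saddle point? The electronic distortion energy of partner B at B3LYP-D3(BJ)/def2-SVP in the gas phase, 12.8 kcal/mol, is smaller than that of partner A, 26.9 kcal/mol. The 26.9 kcal/mol of electronic energy to distort partner A, the 12.8 kcal/mol of electronic energy to distort partner B and the electronic interaction energy of -21.2 kcal/mol between them add up to the barrier of 18.5 kcal/mol in electronic energy above the separated molecules at B3LYP-D3(BJ)/def2-SVP in the gas phase.

Two checks on the energy come before the main figure. Over the whole step there is a reaction energy that comes to -38.7 kcal/mol between the separate, relaxed molecules of the two sides, in electronic energy at PBE0-D3(BJ)/def2-SVP//B3LYP-D3(BJ)/def2-SVP in the gas phase. Swapping the medium is the other check: at B3LYP-D3(BJ)/def2-SVP, in electronic energy, the SMD (solvation model based on density) continuum model of toluene in place of the gas phase moves the barrier, counted from the separated molecules, by 0.6 kcal/mol: the two values count as about the same. With the polar medium, at B3LYP-D3(BJ)/def2-SVP, in electronic energy, the SMD (solvation model based on density) continuum model of acetonitrile in place of the gas phase moves the barrier, counted from the separated molecules, by 0.7 kcal/mol: the two values count as about the same.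

Last comes the height of the barrier across methods. On the geometries optimised at B3LYP-D3(BJ)/def2-SVP, the saddle point's and those of the minima on both sides, the barrier in electronic energy above the separated molecules in the gas phase comes to 18.5 kcal/mol at B3LYP-D3(BJ)/def2-SVP, 26.2 kcal/mol at B3LYP/6-31G(d), 24.5 kcal/mol at ωB97M-V/def2-TZVP, 22.6 kcal/mol at ωB97X-D/def2-SVP and 16.7 kcal/mol at PBE0-D3(BJ)/def2-SVP. The blind forecast of 24.0 kcal/mol for the barrier in electronic energy above the separated molecules at PBE0-D3(BJ)/def2-SVP//B3LYP-D3(BJ)/def2-SVP in the gas phase came out 7.3 kcal/mol too high. On the same geometries the more reliable ωB97M-V/def2-TZVP gives this step a reaction energy of -30.7 kcal/mol.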